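In `CO[C:7](=[CH2:6])/[C:1](C)=[CH:8]\[CH3:4]>>CO/[C:7]([CH3:6])=[C:1](\C)[CH:8]=[CH2:4]`, a methoxy group sits on C7, and C7 also carries the methylene end C6. The neighbouring C1 bears a methyl group and is doubly bonded to C8, whose other carbon neighbour is the methyl carbon C4 holding H4. On the right of the arrow the former H4 stands on C6: the H4-C6 bond forms and the H4-C4 bond breaks. C4-C8 rises to a double bond, and so does C1-C7, whereas C8-C1 and C7-C6 each drop to a single bond.

The step drawn here, read from left to right, is a [1,5]-sigmatropic hydrogen shift.

The forecaster pictured H4 as shared between two carbons at the saddle point. The forecaster reasoned that a carbon-hydrogen bond must stretch before the new one compensates. It judged that the methoxy and methyl groups would soften the transition state somewhat. For the energy of the whole step, the forecaster reasoned that both sides were conjugated dienes. The change should therefore be small. The forecaster mistakenly argued that alkyl substitution on the alkene carbons would increase, though the diene carries as many methyl groups after the shift as before; it also argued that the methoxy group would end up on the more substituted double bond. It concluded that the step should release energy.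

Energies are given in electronic energy at ωB97M-V/def2-TZVP//B3LYP-D3(BJ)/def2-SVP in the gas phase and a barrier is counted from the reactant at its lowest located minimum, unless something else is named.

The calculation finds a 39.8 kcal/mol barrier at ωB97M-V/def2-TZVP//B3LYP-D3(BJ)/def2-SVP in the gas phase, in electronic energy, above the reactant at its lowest located minimum. The blind forecast of 35.0 kcal/mol for the barrier in electronic energy above the reactant at its lowest located minimum at ωB97M-V/def2-TZVP//B3LYP-D3(BJ)/def2-SVP in the gas phase lies 4.8 kcal/mol under the calculated value.

The next kind of energy gives a 37.0 kcal/mol barrier at ωB97M-V/def2-TZVP//B3LYP-D3(BJ)/def2-SVP in the gas phase, in electronic energy with zero-point energy, above the reactant at its lowest located minimum. Next comes a 36.4 kcal/mol barrier at ωB97M-V/def2-TZVP//B3LYP-D3(BJ)/def2-SVP in the gas phase, in enthalpy, above the reactant at its lowest located minimum. The sequence then reaches a 37.9 kcal/mol barrier at ωB97M-V/def2-TZVP//B3LYP-D3(BJ)/def2-SVP in the gas phase, in free energy (harmonic, 1 atm), above the reactant at its lowest located minimum.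

The treatment of low modes after Grimme places each vibration's entropy between that of a harmonic oscillator and that of a free rotor, nearer the rotor the softer the vibration, while zero-point energy and enthalpy stay harmonic. That treatment yields a 37.6 kcal/mol barrier at ωB97M-V/def2-TZVP//B3LYP-D3(BJ)/def2-SVP in the gas phase, in free energy (low modes after Grimme, 1 atm), above the reactant at its lowest located minimum. With the other standard state, the harmonic treatment arrives at a 37.9 kcal/mol barrier at ωB97M-V/def2-TZVP//B3LYP-D3(BJ)/def2-SVP in the gas phase, in free energy (harmonic, 1 M), above the reactant at its lowest located minimum. The treatment of low modes, on that same standard state, arrives at a 37.6 kcal/mol barrier at ωB97M-V/def2-TZVP//B3LYP-D3(BJ)/def2-SVP in the gas phase, in free energy (low modes after Grimme, 1 M), above the reactant at its lowest located minimum.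

Turning to the level of theory, on the geometries optimised at B3LYP-D3(BJ)/def2-SVP, the saddle point's and those of the minima on both sides, the barrier in electronic energy above the reactant at its lowest located minimum in the gas phase comes to 34.8 kcal/mol at B3LYP-D3(BJ)/def2-SVP, 39.7 kcal/mol at M06-2X/def2-TZVP, 34.5 kcal/mol at PBE0-D3(BJ)/def2-TZVP and 39.8 kcal/mol at ωB97M-V/def2-TZVP. Set against the level of the geometries, from B3LYP-D3(BJ)/def2-SVP to M06-2X/def2-TZVP//B3LYP-D3(BJ)/def2-SVP the barrier, counted from the reactant at its lowest located minimum, rises by 4.9 kcal/mol; both barriers are in electronic energy in the gas phase. In the second comparison, from B3LYP-D3(BJ)/def2-SVP to PBE0-D3(BJ)/def2-TZVP//B3LYP-D3(BJ)/def2-SVP the barrier, counted from the reactant at its lowest located minimum, moves by 0.3 kcal/mol: the two values count as about the same; both barriers are in electronic energy in the gas phase.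

What remains is where the step leads. The path shows a reaction energy of 4.9 kcal/mol at ωB97M-V/def2-TZVP//B3LYP-D3(BJ)/def2-SVP in the gas phase, in electronic energy, between the minima at the two ends of the path. The step carries a reaction energy of 4.2 kcal/mol at B3LYP-D3(BJ)/def2-SVP in the gas phase, in electronic energy, between the minima at the two ends of the path. The calculation gives a reaction energy of 2.2 kcal/mol at ωB97M-V/def2-TZVP//B3LYP-D3(BJ)/def2-SVP in the gas phase, in electronic energy, between the reactant and the product, each at its lowest located minimum. The blind forecast of -3.0 kcal/mol for the reaction energy in electronic energy between the reactant and the product, each at its lowest located minimum at ωB97M-V/def2-TZVP//B3LYP-D3(BJ)/def2-SVP in the gas phase lies 5.2 kcal/mol under the calculated value.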